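The forecaster thought first of an alkene being pushed into a single bond. The two reactants are `C[C:7](C)=[CH2:3]` and `[H]/N=[C:9](\C)[O:5]O`, and the product is `[H]/N=[C:9](\C)[CH2:3][C:7](C)(C)[O:5]O`. Read off the drawings, C9-C3 forms, O5-C7 forms and C9-O5 breaks, while C7-C3 drops to a single bond. The four reacting atoms C9, C3, C7 and O5 make up a ring of four atoms at the transition state.

The forecaster reasoned that such a four-centre exchange has no good orbital match, so the barrier should be high. It thought that the substituents could give some relief by letting the charges separate. In the forecaster's view C7 could take on cation character with its two methyl groups. The forecaster pictured C9 as the carbon that would accept the attack, and it pictured O5 as able to leave with negative charge. The forecaster argued that such charge separation would be costly without a surrounding medium, so the barrier was expected to remain high despite the help. It thought the hydroperoxy group should be a poor leaving group without acid. The forecaster also compared the step with other four-centre insertions and guessed a value inside the range it assumed for them.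

For the geometry, the forecaster expected the methylene carbon C3 to be close to C9 at the saddle point. It expected O5 to be distant from C7 there, with the breaking bond stretched. The forecaster concluded that one advanced bond, one backward bond and a stretched breaking bond should average out to a central transition state.

Bond orders (Wiberg, IAO basis) and IAO charges are ours, at B3LYP-D3(BJ)/def2-SVP on the geometries of the RGD1 data set. The saddle point and the energies are that set's own: electronic energies at B3LYP-D3/TZVP in the gas phase, each side as the set optimised it, each molecule on its own. The set assigned the saddle point to this reaction with a trained classifier, and it reports no path followed from it at a DFT level.

The geometry of the four-atom ring comes before anything else. For the new carbon-carbon bond, the optimised saddle point has C9-C3 measuring 1.80 Å at the transition state. The forecast of 1.75 Å for C9-C3 was 0.05 Å too short, which counts as a hit. On the oxygen side of the ring the calculation finds O5-C7 measuring 1.95 Å. For that distance, the forecast of 2.45 Å for O5-C7 was 0.50 Å too long. The bond to be broken can be set beside it: O5-C7 at the transition state, 1.95 Å, is longer than C9-O5, 1.64 Å.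

How much of each bond's change is there in this one picture? Counted in bond order, C9-C3 stands at 62% of its change in bond order at the transition state, and O5-C7 stands at 38% of its change in bond order. For the breaking bond, C9-O5 stands at 42% of its change in bond order. The former double bond appears as C7-C3 with a bond order of 1.23. Over the whole set, the three forming and breaking bonds have made 47% of their change in bond order on average. As to where the saddle point stands between the two sides, the blind forecast that the transition state would be central holds: the transition state is central.

Now the energies. The step comes with a -10.8 kcal/mol reaction energy. For the way back the data set has a reverse barrier above the product that comes to 66.3 kcal/mol. In the forward direction the two reactants face a 55.5 kcal/mol barrier above the separate reactants. On this height, the blind forecast of 62.0 kcal/mol for the barrier was 6.5 kcal/mol too high.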